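Consider first the groups that flank the moving part of this molecule.

`c1c(c[cH:7][c:12](-[c:4]2[c:2](=[O:8])c([c:10]2-[c:11]2ccc(c[cH:9]2)OC)=O)[c:5]1[O:1]C)OC`

The moving part is C4-C12, the bond between a dione ring and a methoxy-bearing aryl ring. Next to the axis, C10 bears an aryl ring, C2 bears a carbonyl oxygen, C5 bears a methoxy group and C7 bears a hydrogen. The labels to watch are O1, the methoxy oxygen, O8, the carbonyl oxygen, and the hydrogens H7 and H9, the latter on C9 of the ring that holds C11. The motion is a biaryl-type turn through the plane. Going through the plane brings C10 past C7 and C2 past C5.

The forecaster began from the electron-poor dione ring at C4, judging that it pulled electron density from the methoxy-bearing aryl ring and that conjugation across C4-C12 favoured a form near flatness. It reasoned that the dione ring splayed its outer bonds widely, which moved its neighbours away from the ortho positions and made the crowding much milder than in an ordinary biaryl. In the flat form it took the edge where H7 on C7 faced C10 as the easy side, with only a mild contact against the second aryl ring. It saw the hard side where C5 faced C2, since O1 and O8 were both negatively polarised sites that repelled each other, though opening of the angles at C12 and C4 could relieve part of that. It concluded that the start sat moderately twisted, enough to part the oxygens while keeping most of the conjugation, with the aryl ring on C10 twisting and shifting to ease its contact with H7. Crossing the plane, it thought, regained conjugation but pressed O1 against O8, and it therefore forecast a small hump between two wells.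

A neural network potential named OrbMol v2 gave both geometries and energies.

What does the geometry do along the passage? The twist about C4-C12 passes from about 45° through 16° in the transition structure to about 45°. The guess for the twist at the start, 28°, lay about 17° too narrow. The dihedral angle C10-C4-C12-C5 is 163° at the saddle. C4-C12 passes from 1.46 Å before the turn to 1.45 Å at the transition state and to 1.46 Å after the turn. The angle C10-C4-C12 moves from 135° before the turn to 134° at the saddle and to 135° after the turn.

Which contacts stand at the saddle point? On the edge where C10 faces C7, the closest contact at the transition state is H9···H7 at 2.17 Å. Where C2 passes C5, O8···O1 closes to 2.75 Å in the transition state. The group joined through C11-C10 turns as well.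

The potential mimics ωB97M-V in def2-TZVPD.

What does the passage cost?

Barriers start from the starting form, in gas-phase electronic energy, where nothing else is named.

The turn meets a 5.5 kcal/mol barrier in electronic energy.

A single initial conformer underlies the barrier.

The step also carries a free energy barrier of 6.3 kcal/mol at 298 K (Grimme's treatment of low modes). End minus start comes to 0.1 kcal/mol in electronic energy, and the two count as level. The free energy of the step at 298 K comes to 0.0 kcal/mol.

How did the forecast of the hump fare? The guess for the barrier in electronic energy, 2.5 kcal/mol, came out 3.0 kcal/mol too low.

Only this passage was computed, not the one that brings C10 past C5.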